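`COC(=O)[c:1]1c(=O)o[cH:6][cH:3][cH:7]1.C[C:8]([N+](=O)[O-])=[CH2:2]`

Do C1-C8 and C6-C2 have to be made, and does any bond have to be broken, in `COC(=O)[c:1]1c(=O)o[cH:6][cH:3][cH:7]1.C[C:8]([N+](=O)[O-])=[CH2:2]>>COC(=O)[C@@:1]12C(=O)O[C@@H:6]([CH:3]=[CH:7]1)[CH2:2][C@@:8]2(C)[N+](=O)[O-]`?

The step drawn here, read from left to right, is a Diels-Alder reaction of a 2-pyrone with an alkene.

What are the two molecules on the left? The first is a six-membered ring of five carbons and one oxygen, a cyclic ester whose ring carbonyl carbon stands between the ring oxygen and C1. C1 carries a methyl ester group. C6 is the ring carbon bonded to the ring oxygen, and C6, C3 and C7 each bear one hydrogen. The second molecule is an alkene with C8 double-bonded to C2. C8 carries a methyl group and a nitro group, and C2 is a methylene end.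

Which bonds are new on the right? C1-C8 forms, and C6-C2 forms.

Which bonds are gone? No pair of atoms bonded on the left is parted on the right. C8-C2 drops to a single bond, C1-C7 drops to a single bond, C3-C6 drops to a single bond, and C7-C3 rises to a double bond.

What is the product? It is one bicyclic molecule with C1 and C6 as its bridgeheads. Three bridges of two atoms each link them: C7 and C3, C8 and C2, and the ring carbonyl carbon with the ring oxygen. C1 and C8 are neighbours there, neither with a hydrogen, and C2 is a methylene group between C8 and C6.

The comparison is of electronic energies in the gas phase; both levels are run on one set of geometries, from B3LYP-D3(BJ)/def2-SVP; each reaction energy is taken between the separate, relaxed molecules of the two sides.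

The reaction energy of this step is -25.4 kcal/mol at M06-2X/def2-TZVP, -30.1 kcal/mol at ωB97M-V/def2-TZVP, a shift of -4.7 kcal/mol.

In this class, with 317 steps counted, the median shift is -4.1 kcal/mol and eight of ten fall between -4.7 kcal/mol and -3.5 kcal/mol; this step is among those counted and lies at the lower end of that span.

On a further step of the class, the estimate of the reaction energy at ωB97M-V/def2-TZVP is the value at M06-2X/def2-TZVP less 4.1 kcal/mol, usually to within 0.6 kcal/mol (how far the span above reaches from its median); it is the shift's spread that the margin measures: how near either level comes to the true value is another matter.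

This step by the rule: -25.4 kcal/mol less 4.1 kcal/mol comes to -29.5 kcal/mol, where ωB97M-V/def2-TZVP gives -30.1 kcal/mol, a gap of 0.6 kcal/mol, inside the margin.

How often such an estimate holds was counted on some computed cases of the class; for further cases it may hold less often.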